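How far apart do the two barriers quoted for a step like this one lie, and what margin should I keep for a further step of its kind?

Start with the groups on the reacting atoms, and with the reaction as drawn: `[O:2]=[CH2:7].N[CH:3]([NH2:1])[CH3:9]>>[OH:2][CH2:7][CH3:9].[H]/[N:1]=[CH:3]\N`. A carbon-carbon bond forms, a hydrogen-oxygen bond forms, a carbon-carbon bond breaks, a hydrogen-nitrogen bond breaks, a carbon-nitrogen single bond becomes a double bond and a carbon-oxygen double bond becomes a single bond: this step and the other members of its class, steps that start from two molecules, taken from a public data set and computed anew, share this pattern of bonds. Membership goes by the changing bonds and by which of them share an atom, not by what else the molecules bear; the largest member has 10 non-hydrogen atoms.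

One molecule, `[CH2:7]=[O:2]`, is formaldehyde: C7 bears two hydrogens and a double bond to O2, and O2 bears nothing else. The other, `[CH3:9][CH:3](N)[NH2:1]`, has C3 as its central carbon, with four neighbours: one hydrogen, the methyl carbon C9, the amino nitrogen N1 and a second amino group. The two amino groups on C3 are alike as drawn; the one labelled N1 carries H1 as one of its two hydrogens. C9-C3 breaks and C7-C9 forms, with the methyl carbon C9 as the atom shared by these two bonds. H1-N1 breaks and O2-H1 forms, with H1 as the shared atom. C3-N1 rises to a double bond and C7-O2 drops to a single bond. At the saddle point the reacting atoms C7, C9, C3, N1, H1 and O2 form a ring of six atoms. New in the products: `[CH3:9][CH2:7][OH:2]`, ethanol, has the methyl carbon on C7 and the former H1 on O2; `[H]/[N:1]=[CH:3]\N`, formamidine, has a double bond from C3 to N1, and N1 now bears one hydrogen.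

In this class two molecules meet at the saddle point; level, geometries and harmonic frequencies: B3LYP-D3(BJ)/def2-SVP; ideal gases, 298.15 K, 1 atm each; barriers count from the separated molecules. To the electronic barrier are added the changes in zero-point energy and thermal enthalpy and the entropy term, which is minus the temperature times the change in entropy. This step has an electronic barrier of 46.0 kcal/mol; in free energy it stands at 56.1 kcal/mol: a correction of +10.1 kcal/mol. Taken alone the entropy term amounts to +10.8 kcal/mol; joining two freely moving molecules into one unit at the saddle point trades translation and rotation for vibration. 92 steps counted for the class: a median correction of +11.3 kcal/mol, four in five between +9.6 kcal/mol and +12.6 kcal/mol; this step's correction lies inside that range. The rule to carry over: electronic barrier plus 11.3 kcal/mol gives the barrier in free energy, within 1.7 kcal/mol for at least four in five counted steps. On this step the rule predicts 57.3 kcal/mol, the calculation finds 56.1 kcal/mol, 1.2 kcal/mol away, inside the margin. B3LYP-D3(BJ)/def2-SVP puts this step's electronic barrier too low: on the same geometries ωB97M-V/def2-TZVP gives 55.8 kcal/mol.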